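The dipole `C=C/[CH:9]=[N+:5](\C)[CH2-:3]` carries a methyl group on its middle atom, the nitrogen N5. One end of the dipole, C3, is a bare methylene carbon, and the other end, C9, bears a vinyl group. Its partner, the alkene `C[C:1](CC#N)=[CH2:7]`, has a methyl group and a cyanomethyl group on C1, while C7 is a methylene end. The reaction as drawn is `C=C/[CH:9]=[N+:5](\C)[CH2-:3].C[C:1](CC#N)=[CH2:7]>>C=C[C@@H:9]1[N:5](C)[CH2:3][CH2:7][C@:1]1(C)CC#N`. Joining C9 to C1 and C3 to C7 closes a ring of five atoms, so two bonds form; C9-N5 and C1-C7 each drops to a single bond. The second member starts from `C/[N+:5]([CH2-:3])=[CH:9]\C` and runs as `C/[N+:5]([CH2-:3])=[CH:9]\C.C[C:1](CC#N)=[CH2:7]>>C[N:5]1[CH2:3][CH2:7][C@:1](C)(CC#N)[C@@H:9]1C`. One thing separates the two reactions: the group on C9 is vinyl in the first and methyl in the second. The change therefore sits directly on an atom that gains a bond, and the alkene stays the same throughout.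

The forecaster reasoned that the vinyl group would conjugate with the pi system of the dipole and would stabilise the separated molecule. It reasoned that C9 would rehybridize toward a tetrahedral centre in the transition state, and that this stabilisation would be lost there. The forecaster thought that a methyl group on C9 would act as a weak donor and would help bond formation to C1. The forecaster expected the methyl member to have the lower barrier, and it guessed a definite gap between the two.

The level is ωB97M-V/def2-TZVP//B3LYP-D3(BJ)/def2-SVP in the gas phase, the energies are given in electronic energy and a barrier is counted from the separated molecules, unless something else is named. The blind forecast that the methyl member would have the lower barrier holds: the barrier in electronic energy above the separated molecules at ωB97M-V/def2-TZVP//B3LYP-D3(BJ)/def2-SVP in the gas phase for the vinyl member, -2.9 kcal/mol, is higher than that for the methyl member, -4.4 kcal/mol. Now the size of the gap: the blind forecast of 1.5 kcal/mol for the gap by which the methyl member would lie below the other, both barriers taken in electronic energy above the separated molecules at ωB97M-V/def2-TZVP//B3LYP-D3(BJ)/def2-SVP in the gas phase, came out exactly right, which counts as a hit. Across the pair, the barrier in electronic energy above the separated molecules at ωB97M-V/def2-TZVP//B3LYP-D3(BJ)/def2-SVP in the gas phase of the methyl member lies 1.5 kcal/mol below that of the vinyl member. The method of the optimised geometries has its own barriers: the barrier in electronic energy above the separated molecules at B3LYP-D3(BJ)/def2-SVP in the gas phase for the vinyl member, -7.2 kcal/mol, and that for the methyl member, -8.1 kcal/mol, are about the same.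

The transition states come next, and the charges are IAO charges and the bond orders are of Wiberg's kind, in the IAO basis, at B3LYP-D3(BJ)/def2-SVP. The varied group stands on C9. The next bond to ask about is C9-C1. The two members are about the same in the C9-C1 distance, the charge on C9, the charge on C1 and the charge on C7, all at the transition state. The new bond at the opposite end of the dipole is C3-C7, between two methylene carbons. C3-C7 at the transition state of the vinyl member, 2.25 Å, is shorter than that bond at the transition state of the methyl member, 2.45 Å. Read within the vinyl member, C9-C1 at the transition state of the vinyl member, 2.64 Å, is longer than C3-C7, 2.25 Å. Read within the methyl member, C3-C7 at the transition state of the methyl member, 2.45 Å, is shorter than C9-C1, 2.61 Å. At the transition state of the methyl member, C3-C7 and C9-C1 are about equally far along. On the position of the saddle point along the path, the transition state is early in both members.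

The step ends in the rings `C=C[C@@H]1N(C)CC[C@]1(C)CC#N` and `C[C@@H]1N(C)CC[C@]1(C)CC#N`. For that end of the path, the reaction energy in electronic energy between the separate, relaxed molecules of the two sides at ωB97M-V/def2-TZVP//B3LYP-D3(BJ)/def2-SVP in the gas phase for the methyl member, -78.4 kcal/mol, is lower than that for the vinyl member, -70.4 kcal/mol.

One atom remains to be examined, the methylene end of the dipole. The charge on C3 at the transition state of the vinyl member, -0.24 e, is more positive than that at the transition state of the methyl member, -0.30 e. Does the charge on C3 at the transition state go along with the barrier here?

In this pair the lower barrier in electronic energy above the separated molecules at ωB97M-V/def2-TZVP//B3LYP-D3(BJ)/def2-SVP in the gas phase goes with the more negative charge on C3 at the transition state.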